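The bonds to make and break stand in this drawing, `C[SiH2:7][CH2:5]/[CH:6]=[CH:4]/c1ccc(F)cc1>>C[SiH2:7][C@H:4](c1ccc(F)cc1)[CH:6]=[CH2:5]`: Si7-C4 forms and Si7-C5 breaks, which carries the silicon from one end of a three-carbon chain to the other. The starting material is a small silane with an aryl-bearing alkene in its side chain. Its silicon, Si7, carries one methyl group and two hydrogens, and its fourth bond goes to the methylene carbon C5. C5 has two hydrogens and is joined to C6. C6 has one hydrogen and is double-bonded to C4, and this double bond is drawn trans. C4 carries one hydrogen and a phenyl ring with a fluorine at the ring position opposite the point of attachment. The chain answers the silicon's move with a shift of its double bond: C5-C6 rises to a double bond, and C6-C4 drops to a single bond. The product is new in two places: C5 is now the methylene end of a terminal vinyl group, and C4 is now a stereocentre, bearing silicon, hydrogen, the fluorinated ring and C6.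

This reaction's class has a card (a summary in numbers, counted over reactions of one class), which rests on 51 reactions of our own computing; each is, as drawn, a 1,3-silyl shift of an allylsilane; without exception they start from an allylsilane with an (E) group at position 3 and one methyl group and two hydrogens on silicon. Electronic energies throughout, at ωB97M-V/def2-TZVP//B3LYP-D3(BJ)/def2-SVP in the gas phase; barriers are measured from the minimum at the reactant end of the path. The barriers on the card centre on a median of 47.5 kcal/mol and, for eight of ten, stay between 43.3 kcal/mol and 50.6 kcal/mol. The card's test on itself: each member is left out in turn and given the median of the others; the mean absolute error is 2.5 kcal/mol, and 53% of the estimates lie within two kcal/mol. The other members' median gives this reaction 47.5 kcal/mol. The barrier that the calculation finds for this reaction is 46.5 kcal/mol. This reaction's barrier falls inside the span of eight of ten of the card's barriers. At 1.0 kcal/mol too high, the estimate's miss is smaller than the card's mean error of 2.5 kcal/mol. At the saddle point, the card has Si7-C4 between 2.32 Å and 2.39 Å in eight of ten reactions and estimates 2.36 Å; calculated: 2.36 Å; the card has Si7-C5 between 2.34 Å and 2.46 Å in eight of ten reactions and estimates 2.41 Å; calculated: 2.43 Å.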